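The question is which bonds change, and between which labelled atoms, in the step `O=[C:7]1[O:1][CH2:8][C@H:3]1c1ccccn1>>O=[C:7]=[O:1].c1ccc([CH:3]=[CH2:8])nc1`.

As drawn, from left to right, this step is a loss of carbon dioxide from a beta-lactone ([2+2] cycloreversion to an alkene).

In the reactant `O=[C:7]1[O:1][CH2:8][C@H:3]1c1ccccn1`, C3 carries one hydrogen and a pyridine ring, joined through the ring carbon next to the nitrogen; C3 is the one stereocentre of the molecule. Bonded to C3 are two further atoms: the carbonyl carbon C7, which bears an oxygen outside the ring, and the methylene carbon C8. The oxygen O1 is bonded to both C7 and C8, and the atoms C3, C7, O1 and C8 make up a four-membered ring. The bonds C3-C7 and C8-O1 break; they lie opposite each other in that ring. In carbon dioxide `O=[C:7]=[O:1]`, O1-C7 rises to a double bond. In the alkene `c1ccc([CH:3]=[CH2:8])nc1`, C3-C8 rises to a double bond, and C3 is no longer a stereocentre.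

Every structure stays as optimised in the gas phase; a solvent model changes the energy alone; the zero of every barrier is the reactant at its lowest located minimum; the barriers told here are electronic energies, all at B3LYP-D3(BJ)/def2-SVP. This step's barrier stands at 36.6 kcal/mol in the gas phase and at 36.5 kcal/mol in a conductor-like polarizable continuum model of toluene; the shift with the change of medium is -0.1 kcal/mol. Looking at all 172 counted steps of this class, the median shift of the barrier is -2.1 kcal/mol; eight of ten lie between -3.5 kcal/mol and -0.3 kcal/mol; this step is one of the counted; it lies above that span. Where a further step of this class comes in, take 2.1 kcal/mol off its barrier in the gas phase to estimate the one in the conductor-like model of toluene, in most cases within 1.8 kcal/mol, the span's greatest distance from the median; such a margin leaves the continuum model's own error aside; the margin of this class is larger than half of its median shift (1.8 kcal/mol against 2.1 kcal/mol): in eight of ten counted steps the barrier shifts the same way, by -3.5 kcal/mol at one end and -0.3 kcal/mol at the other. On the present step 36.6 kcal/mol less 2.1 kcal/mol comes out at 34.5 kcal/mol; computed in the conductor-like model of toluene, the barrier is 36.5 kcal/mol; the two lie 2.0 kcal/mol apart, outside the margin; without the 2.1 kcal/mol of the rule the gap is 0.1 kcal/mol, the smaller of the two: here the 2.1 kcal/mol takes the estimate further off.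

How often such an estimate holds was counted on some computed cases of the class; for further cases it may hold less often.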